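Question: how does the bicyclic urea `C[C@:1]12C[N:2]1[C:6](=O)[NH:5]2` open to the imine isocyanate `[H]/N=C(\C)CN=C=O`, where on the path is the top of the barrier, and in what order do the bonds go?

Two bonds break: C1-N2 and N5-C6. No bond forms. The labelled reaction is `C[C@:1]12C[N:2]1[C:6](=O)[NH:5]2>>[H]/[N:5]=[C:1](\C)C[N:2]=[C:6]=O`. In the reactant, C1 carries a methyl group and is shared by two small rings. One is a ring of three atoms made of C1, the methylene carbon and N2. The other is a ring of four atoms made of C1, N2, the carbonyl carbon C6 and N5, which bears a hydrogen. The two bonds that break stand opposite each other in that second ring. Cutting both divides the ring into two pairs, C1 with N5 and N2 with C6. In the drawn product C1-N5 rises to a double bond, the imine, and N2-C6 rises to a double bond, which makes C6 the middle atom of the isocyanate group. The methylene carbon keeps its bonds to C1 and to N2, so the product is one open chain and not two fragments. At the saddle point the reacting atoms form a ring of four atoms.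

Three things are open. How high is the barrier? Where on the path does the transition state lie? Do C1-N2 and N5-C6 give way at once or one after the other?

Two conventions are needed for what comes next. For the energies, the level is B3LYP-D3(BJ)/def2-SVP in the gas phase and the energies are given in electronic energy, unless something else is named; a barrier is counted from the minimum at the reactant end of the path. For the bonds, bond orders are Wiberg bond orders in the IAO basis and charges are IAO charges.

The height of the climb comes out as a barrier of 15.7 kcal/mol in electronic energy above the minimum at the reactant end of the path at B3LYP-D3(BJ)/def2-SVP in the gas phase. On the same geometries, the second method yields a barrier of 18.3 kcal/mol in electronic energy above the minimum at the reactant end of the path at ωB97M-V/def2-TZVP//B3LYP-D3(BJ)/def2-SVP in the gas phase. As for its place, the transition state lies at 38% of the stretch of the path in which the bonds change.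

Now walk along the path from the reactant end and watch the two breaking bonds side by side. The thing to look at in the middle of the stretch is the state of each side of the ring: the length of each bond and its bond order. In the calculation, at 51% of the stretch of the path in which the bonds change the electronic energy at B3LYP-D3(BJ)/def2-SVP in the gas phase is 13.5 kcal/mol above the minimum at the reactant end of the path, with C1-N2 at 2.09 Å (bond order 0.21), N5-C6 at 1.58 Å (0.71).

The next place to look is the product end of the stretch. There the question is what remains between C1 and N2, what remains between N5 and C6, and where the energy stands against the starting minimum. The computed path shows that at 98% of that stretch the energy is -12.3 kcal/mol, with C1-N2 at 2.32 Å (bond order 0.02), N5-C6 at 2.10 Å (0.17).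

That leaves the sequence of the two cleavages. For this the calculation follows each bond to the middle of its own change. C1-N2 reaches half of its change at 36% of the stretch of the path in which the bonds change. N5-C6 reaches half of its change at 61% of that stretch. On the question of order, along the path N5-C6 lags behind C1-N2.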